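What barrier, what lengths for the two forming bonds and what kind of transition state belong to the step `c1ccc([C:4]#[N+:6][CH2-:2])cc1.O=C[CH:9]=[CH2:1]>>O=C[C@@H:9]1[C:4](c2ccccc2)=[N:6][CH2:2][CH2:1]1`?

The forecaster pictured C2 as a carbanion-like end carrying high electron density. It reasoned that C4 beside the phenyl ring would be the softer, less nucleophilic end, a ranking that is probably mistaken, as the nitrile carbon is usually the more nucleophilic end of such a nitrile ylide.

The step drawn here, read from left to right, is a 1,3-dipolar cycloaddition of a nitrile ylide to an alkene.

Partner A is `[CH2-:2][N+:6]#[C:4]c1ccccc1`, which bears C2, C4 and N6, and partner B is `[CH2:1]=[CH:9]C=O`, which bears C1 and C9.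

In partner A the chain runs from C2 through N6 to C4, and C4 carries the phenyl ring. As drawn, N6 bears a formal positive charge and C2 a formal negative charge. In partner B, C1 is the terminal carbon of the double bond and C9 carries the formyl group. Two bonds form, C4-C9 and C2-C1, and C9-C1 drops to a single bond while C4-N6 drops from a triple to a double bond. Neither partner loses an atom. The product as drawn holds a five-membered ring with a phenyl group and a formyl group on neighbouring ring atoms.

The forecaster reasoned that the formyl group on C9 would pull density out of the double bond. It expected C1 to be the natural site of nucleophilic attack. Taking C2 for the more nucleophilic end, the forecaster judged C2 and C1 to be the best matched pair of atoms, so C2-C1 should be well formed at the transition state. In the same picture the forecaster thought C4 and C9 comparatively electron-poor (a mistake for C9, as C1 is the more electron-poor alkene carbon), so C4-C9 should stay long at that point. Partner A was thought to be a high-lying, electron-rich dipole. Partner B was thought to be a strongly activated acceptor. The forecaster concluded that the orbital gap would be small and that the barrier above the complex should be low. The forecaster inferred an early transition state from the large distances it expected to remain.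

The answer now goes through the calculation in turn: the two distances, the progress of the bonds, the orbitals, the energy costs and the barrier. The path taken here has the s-trans shape, with the oxygen of the carbonyl group on the side of its bond to C9 away from the double bond C9-C1.

The optimised structure has C2-C1 measuring 2.45 Å at the transition state. The forecast of 2.22 Å for C2-C1 came out 0.23 Å too short.

The second contact, at the carbon bearing the formyl group, appears in the same structure as C4-C9 measuring 2.59 Å. The forecast of 2.90 Å for C4-C9 came out 0.31 Å too long. The finished ring has C4-C9 measuring 1.54 Å at the product end of the path and C2-C1 measuring 1.55 Å.

How far have the bonds come? Charges are IAO charges and bond orders are Wiberg bond orders in the IAO basis, at B3LYP-D3(BJ)/def2-SVP. The saddle point has C4-C9 with a bond order of 0.14 at the transition state and C2-C1 with a bond order of 0.25. C4-C9 stands at 13% of its change in bond order, and C2-C1 stands at 22% of its change in bond order. On average the two forming bonds stand at 17% of their change in bond order, with a synchronicity of 0.75 at the transition state. As for the look of the saddle point, the blind forecast that the transition state would be early holds: the transition state is early. Among the bonds present from the start, the same structure has C9-C1 with a bond order of 1.64 at the transition state and C2-N6 with a bond order of 1.43.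

The frontier orbitals of the separate partners come next. The calculation places the HOMO of partner A at -5.4 eV at B3LYP-D3(BJ)/def2-SVP and the LUMO of partner B at -2.0 eV at B3LYP-D3(BJ)/def2-SVP. The gap from the HOMO of partner B to the LUMO of partner A at B3LYP-D3(BJ)/def2-SVP, 5.6 eV, is larger than the gap from the HOMO of partner A to the LUMO of partner B at B3LYP-D3(BJ)/def2-SVP, 3.5 eV.

Then the energies. The setting, unless another is named: electronic energy, ωB97M-V/def2-TZVP//B3LYP-D3(BJ)/def2-SVP, the gas phase, with a barrier measured from the complex of the two partners. Reaching the saddle point costs partner A an electronic distortion energy of partner A of 8.7 kcal/mol at B3LYP-D3(BJ)/def2-SVP in the gas phase. For partner B the cost is an electronic distortion energy of partner B of 2.4 kcal/mol at B3LYP-D3(BJ)/def2-SVP in the gas phase. Against these stands an electronic interaction energy of -17.3 kcal/mol between the two distorted partners at the transition state at B3LYP-D3(BJ)/def2-SVP in the gas phase. Across the whole step the calculation has a reaction energy of -71.2 kcal/mol between the minima at the two ends of the path, in electronic energy at ωB97M-V/def2-TZVP//B3LYP-D3(BJ)/def2-SVP in the gas phase.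

The height of the saddle point closes the answer, and the calculated path has a 2.9 kcal/mol barrier above the complex of the two partners, in electronic energy at ωB97M-V/def2-TZVP//B3LYP-D3(BJ)/def2-SVP in the gas phase. The blind forecast of 6.0 kcal/mol for the barrier in electronic energy above the complex of the two partners at ωB97M-V/def2-TZVP//B3LYP-D3(BJ)/def2-SVP in the gas phase came out 3.1 kcal/mol too high.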